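In `C/[CH:4]=[N+:6](/C)[O-:3].C[C:9]#[CH:2]>>C[C@H:4]1[N:6](C)[O:3][C:9](C)=[CH:2]1`, two bonds have to be made, C4-C2 and O3-C9, and no bond is drawn as breaking outright. The step drawn here, read from left to right, is a 1,3-dipolar cycloaddition of a nitrone to an alkyne.

The nitrone `C/[CH:4]=[N+:6](/C)[O-:3]` supplies three of the reacting atoms, the chain C4, N6 and O3. C4 is joined to N6 by a double bond. N6 carries the formal positive charge, and O3, joined to N6 by a single bond, carries the formal negative charge. The alkyne `C[C:9]#[CH:2]` supplies the other two reacting atoms, C9 and C2, joined by a triple bond.

The groups on these atoms are few and simple. C4 bears one methyl group and one hydrogen. N6 bears a methyl group as well, and O3 has no neighbour besides N6. On the alkyne, C9 bears a methyl group and C2 a hydrogen, so the two ends of the triple bond differ, and the drawn product states which end goes where. O3 is joined to C9, the carbon with the methyl group, and C4 is joined to C2, the carbon with the hydrogen.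

The product is `C[C@H:4]1[N:6](C)[O:3][C:9](C)=[CH:2]1`, in which C4, N6, O3, C9 and C2 make up a five-membered ring. In that ring C4-N6 drops to a single bond. C2-C9, a triple bond in the alkyne, is a double bond in the product, with the methyl group still on C9 and the hydrogen still on C2. N6-O3 is drawn as a single bond on both sides of the arrow, and the formal charges on N6 and O3 are gone from the product. C4 now carries four different neighbours, namely its methyl group, its hydrogen, N6 and C2, and the product is drawn as one configuration at that centre. All three methyl groups stay on the atoms that bore them, C4, N6 and C9.

At the saddle point the reacting atoms form a ring of five atoms. A path was followed from that saddle point down to both ends.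

Counted from the complex of the two partners, the energies are electronic, at B3LYP-D3(BJ)/def2-SVP in the gas phase; how far a bond has come is measured by the share made of its change in Wiberg bond order from end to end of the path. 17.2 kcal/mol up to the saddle point, -41.4 kcal/mol from end to end of the path. The saddle point in numbers: C4-C2 2.18 Å (bond order 0.34) and O3-C9 2.18 Å (bond order 0.28). On the mean the two forming bonds have come 31% of their way at the saddle point; the 223 steps of its class computed alike show a median of 31%, eight of ten between 28% and 33%: this step lies inside that span. These steps split at their median reaction energy, -43.3 kcal/mol: the more downhill half has its saddle points at a median of 29%, the other half at 32%: in this class the bonds have come less far at the saddle points of the more downhill steps; this step is of the less downhill half. Three classes computed alike, in the order of their median reaction energies, each with that median and with the median of how far the bonds have come at its saddle points: this step's own class, 223 steps: -43.3 kcal/mol, 31%; 195 steps of the kind a rearrangement of an isocyanide to a nitrile: -19.3 kcal/mol, 61%; 152 steps of the kind a [1,5]-sigmatropic shift of a silyl group around a cyclopentadiene ring: +1.4 kcal/mol, 51%. Within 3 points of the median of this step's class: there lie eight of ten or more of its steps, and so much a next step of the class has to allow for; less far the more downhill that next step is.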